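`C[N-:7][N+:5]#[C:8]C(F)(F)F.C[C:4]#[C:1]c1ccoc1`

We start from the ring of the reacting atoms at the saddle point, N7, N5, C8, C1 and C4, and we write the step on the board: `C[N-:7][N+:5]#[C:8]C(F)(F)F.C[C:4]#[C:1]c1ccoc1>>C[n:7]1[n:5][c:8](C(F)(F)F)[c:1](-c2ccoc2)[c:4]1C`. At the saddle point that ring has five atoms. On the left, N7 carries a methyl group and the formal negative charge, N5 carries the formal positive charge, and C8 carries the trifluoromethyl group. In the alkyne, C4 carries a methyl group and C1 carries the furan ring. Reading across the arrow, we see two new bonds, C8-C1 and N7-C4, and the drawn product has N7, N5, C8, C1 and C4 joined in a five-membered ring.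

As drawn, from left to right, this step is a 1,3-dipolar cycloaddition of a nitrile imine to an alkyne.

The saddle point and the minima on both sides are optimised at B3LYP-D3(BJ)/def2-SVP in the gas phase, and every other level we name is a single point on that set of geometries. So we have three questions for the board. How high is the barrier at the level of the geometry? What does each of the other levels give for this one saddle point? And how far, and in which direction, does each of those numbers lie from the first?

Before we write any energy, we fix the convention: unless something else is named, barriers are counted from the separated molecules and given in electronic energy, in the gas phase, at B3LYP-D3(BJ)/def2-SVP. For the level of the geometry, the calculation gives a barrier of 6.1 kcal/mol above the separated molecules, in electronic energy at B3LYP-D3(BJ)/def2-SVP in the gas phase. We now take the other levels by name, one functional after another and one basis set after another. The round opens with a barrier of 4.7 kcal/mol above the separated molecules, in electronic energy at B3LYP-D3(BJ)/6-31G(d)//B3LYP-D3(BJ)/def2-SVP in the gas phase. Next on the board we write a barrier of 8.4 kcal/mol above the separated molecules, in electronic energy at M06-2X/6-31G(d)//B3LYP-D3(BJ)/def2-SVP in the gas phase. The entry after that is a barrier of 12.7 kcal/mol above the separated molecules, in electronic energy at M06-2X/def2-TZVP//B3LYP-D3(BJ)/def2-SVP in the gas phase. The round closes with a barrier of 10.5 kcal/mol above the separated molecules, in electronic energy at ωB97M-V/def2-TZVP//B3LYP-D3(BJ)/def2-SVP in the gas phase.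

What about the two ends of the step, the separated reactants and the product? We begin again with the level of the geometry, which gives a -114.2 kcal/mol reaction energy between the separate, relaxed molecules of the two sides, in electronic energy at B3LYP-D3(BJ)/def2-SVP in the gas phase. The next line carries a -114.6 kcal/mol reaction energy between the separate, relaxed molecules of the two sides, in electronic energy at B3LYP-D3(BJ)/6-31G(d)//B3LYP-D3(BJ)/def2-SVP in the gas phase. Beneath it we put a -121.0 kcal/mol reaction energy between the separate, relaxed molecules of the two sides, in electronic energy at M06-2X/6-31G(d)//B3LYP-D3(BJ)/def2-SVP in the gas phase. Then we have a -111.9 kcal/mol reaction energy between the separate, relaxed molecules of the two sides, in electronic energy at M06-2X/def2-TZVP//B3LYP-D3(BJ)/def2-SVP in the gas phase. The column ends with a -116.1 kcal/mol reaction energy between the separate, relaxed molecules of the two sides, in electronic energy at ωB97M-V/def2-TZVP//B3LYP-D3(BJ)/def2-SVP in the gas phase.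

Now we return to the barriers and take up the third question, level by level. With B3LYP-D3(BJ)/def2-SVP as the reference, B3LYP-D3(BJ)/6-31G(d)//B3LYP-D3(BJ)/def2-SVP gives a barrier, counted from the separated molecules, that is 1.4 kcal/mol lower, in electronic energy in the gas phase. We stay with the same order of names. With B3LYP-D3(BJ)/def2-SVP as the reference, M06-2X/6-31G(d)//B3LYP-D3(BJ)/def2-SVP gives a barrier, counted from the separated molecules, that is 2.3 kcal/mol higher, in electronic energy in the gas phase. We move one line down the board. With B3LYP-D3(BJ)/def2-SVP as the reference, M06-2X/def2-TZVP//B3LYP-D3(BJ)/def2-SVP gives a barrier, counted from the separated molecules, that is 6.6 kcal/mol higher, in electronic energy in the gas phase. One level remains for us to write down. With B3LYP-D3(BJ)/def2-SVP as the reference, ωB97M-V/def2-TZVP//B3LYP-D3(BJ)/def2-SVP gives a barrier, counted from the separated molecules, that is 4.4 kcal/mol higher, in electronic energy in the gas phase.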